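The ketene `O=[C:2]=[CH2:5]` carries its oxygen on C2, and its other reacting atom, the methylene end C5, bears two hydrogens. The alkyne `FC[C:1]#[CH:6]` bears a fluoromethyl group on C1, with the fluorine one carbon away from that reacting atom, and the terminal carbon C6 bears one hydrogen. The product side holds a single molecule, `O=[C:2]1[CH2:5][C:1](CF)=[CH:6]1`. As drawn, from left to right, this step is a [2+2] cycloaddition of a ketene with an alkyne to a cyclobutenone. Two bonds are new on the product side. C5-C1 forms between the methylene end of the ketene and the alkyne carbon with the fluoromethyl group, and C2-C6 forms between the carbonyl carbon and the terminal alkyne carbon. No bond is gone outright from the drawing. C5-C2 drops to a single bond, and C6-C1, a triple bond on the reactant side, is a double bond on the product side. The ring of the product has four members, and the fluoromethyl group stands on its double bond at C1. A reaction energy here is the product side's energy less the reactant side's, taken between the separate, relaxed molecules of the two sides; the geometries, the harmonic frequencies and the energies all come from one level, B3LYP-D3(BJ)/def2-SVP in the gas phase; throughout this class two molecules become one; 298.15 K, every species an ideal gas at 1 atm. For this step the calculation gives a reaction energy of -44.4 kcal/mol in electronic energy and of -27.6 kcal/mol in free energy: its correction is +16.8 kcal/mol. The entropy term alone comes to +13.1 kcal/mol: the product is one molecule where two moved and turned freely, and that motion is now vibration; zero-point energy and thermal enthalpy make up the other +3.7 kcal/mol of the correction. Whatever the class, over 22,021 computed steps in which two molecules become one, the largest with 28 non-hydrogen atoms, the middle one of the corrections is +18.1 kcal/mol; four in five stay between +16.1 kcal/mol and +19.7 kcal/mol; so a step of no known class is estimated by its electronic reaction energy plus 18.1 kcal/mol, with 2.0 kcal/mol as the margin. The margin is too narrow for some kinds of joining, though, whose correction is only about 15 kcal/mol. In this class by itself 76 steps are counted: a median correction of +15.9 kcal/mol, with four in five from +15.0 kcal/mol to +17.3 kcal/mol; this step lies inside that range. The finer rule puts the reaction energy in free energy of a further step of the class at its electronic reaction energy plus 15.9 kcal/mol, margin 1.4 kcal/mol (how far that range reaches from its median); such a margin covers the correction alone and says nothing of how accurate either reaction energy is. On this step the coarser rule gives -26.3 kcal/mol against -27.6 kcal/mol computed: 1.3 kcal/mol apart, inside the coarser rule's margin of 2.0 kcal/mol. The class's rule, worked likewise: -44.4 kcal/mol plus 15.9 kcal/mol gives -28.5 kcal/mol, 0.9 kcal/mol from the computed -27.6 kcal/mol, inside the class's margin of 1.4 kcal/mol; of the two the class's rule lands nearer.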